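`COC(=O)[C:5](C)=[N+:8]=[N-:4].Br[C:6]#[CH:1]`

Study notes, for later. On the diazo side, C5 is the diazo carbon and carries a methyl group and a methyl ester; on the alkyne side, C6 carries bromine and C1 carries hydrogen. The step as drawn: `COC(=O)[C:5](C)=[N+:8]=[N-:4].Br[C:6]#[CH:1]>>COC(=O)[C@:5]1(C)[N:8]=[N:4][C:6](Br)=[CH:1]1`. The step drawn here, read from left to right, is a 1,3-dipolar cycloaddition of a diazo compound to an alkyne.

The left-hand partner is a diazo ester: a chain of three atoms, C5, N8 and N4, with a formal plus charge drawn on N8 and a formal minus charge on the terminal N4. The other partner is a bromoalkyne, two carbons joined by the triple bond C1-C6, with only the bromine and the hydrogen as substituents. The right side is one molecule, a five-membered ring made of C5, N8, N4, C6 and C1, and it has no formal charges. Two bonds are new there: C5-C1 forms between the diazo carbon and the hydrogen-bearing alkyne carbon, and N4-C6 forms between the terminal nitrogen and the bromine-bearing carbon. No bond breaks. C5-N8 drops to a single bond, and C1-C6 drops to a double bond. C5 now has four single bonds, to the methyl carbon, the ester carbon, N8 and C1, and it is drawn as a stereocentre with one configuration.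

Both levels are run on one set of geometries, from B3LYP-D3(BJ)/def2-SVP; by reaction energy is meant the difference between the separate, relaxed molecules of the two sides; the comparison is of electronic energies in the gas phase. This step's reaction energy reads -49.5 kcal/mol at B3LYP-D3(BJ)/def2-SVP and -44.8 kcal/mol at B3LYP-D3(BJ)/def2-TZVP; the shift is +4.7 kcal/mol. For this class (479 counted steps), the shift has a median of +5.4 kcal/mol, eight of ten from +4.5 kcal/mol to +7.5 kcal/mol; this step, one of those counted, lies inside that span. On a further step of the class, the class's rule gives its reaction energy at B3LYP-D3(BJ)/def2-TZVP as the one at B3LYP-D3(BJ)/def2-SVP plus 5.4 kcal/mol, give or take 2.1 kcal/mol, as far as that span reaches from the median; it is the shift's spread that the margin measures: how near either level comes to the true value is another matter. On this step: -49.5 kcal/mol plus 5.4 kcal/mol gives -44.1 kcal/mol, where B3LYP-D3(BJ)/def2-TZVP gives -44.8 kcal/mol, a gap of 0.7 kcal/mol, inside the margin. B3LYP-D3(BJ)/def2-TZVP puts this step's reaction energy too high: on the same geometries ωB97M-V/def2-TZVP gives -53.2 kcal/mol.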